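Begin at the reactant end of the path, where no bond has started to change and the two molecules are as drawn on the left of this scheme: `C/[N:3]=[N+:5](\C)[N-:8]C(=O)C(F)(F)F.C[CH:1]=[CH2:6]>>C[N:3]1[N:5](C)[N:8](C(=O)C(F)(F)F)[C@@H:1](C)[CH2:6]1`. The step drawn here, read from left to right, is a 1,3-dipolar cycloaddition of an azimine to an alkene.

Read the azimine, `C/[N:3]=[N+:5](\C)[N-:8]C(=O)C(F)(F)F`, the way you read any substrate, atom by atom along its chain of three nitrogens. N3, at one end, carries a methyl group and is doubly bonded to the central N5. N5 carries a methyl group of its own, holds the formal positive charge and is singly bonded to N8. N8, at the other end, holds the formal negative charge and carries an acyl group: a carbonyl bearing a trifluoromethyl group. So the two ends of the chain are different, with a methyl group on N3 and the acyl group on N8.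

The alkene is propene, `C[CH:1]=[CH2:6]`. Its double bond runs between C1, which bears a methyl group and one hydrogen, and C6, the methylene end.

Now the bookkeeping. Two bonds form. N3-C6 joins the methylated end of the nitrogen chain to the methylene end of the alkene, and N8-C1 joins the acylated end of the chain to the alkene carbon with the methyl group. Two further bonds change order: N3-N5 drops to a single bond, and C6-C1 drops to a single bond. No atom leaves, and every atom of both partners ends up in the one product, `C[C@H]1CN(C)N(C)N1C(=O)C(F)(F)F`.

That product holds a saturated ring of five atoms, three nitrogens in a row and two carbons. Going round it from N3, you meet N5, N8, C1 and C6, and then N3 again. Both formal charges are gone as drawn. The three methyl groups and the acyl group keep their places on N3, N5, C1 and N8, and the carbonyl and the trifluoromethyl group look the same on both sides of the arrow. C1 is drawn as a stereocentre in the product, and C6 is a ring methylene. The transition state on this path has the exo shape.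

Energies are electronic, at B3LYP-D3(BJ)/def2-SVP in the gas phase, counted from the complex of the two partners; how far a bond has come means the share made of its change in Wiberg bond order between the path's two ends. 13.4 kcal/mol is the barrier, -28.8 kcal/mol the reaction energy. At the saddle point N3-C6 measures 2.03 Å (bond order 0.45) and N8-C1 measures 2.22 Å (bond order 0.30). On the mean the two forming bonds have come 39% of their way at the saddle point; the 202 steps of its class computed alike show a median of 39%, eight of ten between 34% and 42%: this step lies inside that span. Of these steps the half with a reaction energy of -29.3 kcal/mol or under has its saddle points at a median of 37%, the other half at 39%: in this class the bonds have come less far at the saddle points of the more downhill steps; this step is of the less downhill half. Beside two other classes computed alike, from the most downhill on, each with its median reaction energy and the median of how far the bonds have come at its saddle points: 95 steps of the kind a 1,5-electrocyclisation of a C-vinyl azomethine ylide: -40.9 kcal/mol, 31%; this step's own class, 202 steps: -29.3 kcal/mol, 39%; 47 steps of the kind a [3,3]-sigmatropic shift of an allylic azide (Winstein rearrangement): +3.7 kcal/mol, 53%. Within 5 points of the median of this step's class: there lie eight of ten or more of its steps, and so much a next step of the class has to allow for; less far the more downhill that next step is.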